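The forecaster thought of a five-membered ring that opens by cutting one bond. The ring is `C[C:1]1=[C:5](N)[CH2:7][N:2]=[N:9]1`: C1 carries a methyl group and is double-bonded to C5, C5 carries an amino group, C7 is a methylene carbon between C5 and N2, and N2 is double-bonded to N9, which closes the ring at C1. The product is the open chain `C[C:1](=[N+:9]=[N-:2])[C:5](N)=[CH2:7]`.

What has to happen in the drawn structures? C7-N2 breaks. C7-C5 and C1-N9 rise to double bonds, and C5-C1 drops to a single bond. C1 ends up carrying the two nitrogen atoms as a chain, with N2 at its free end.

How did the forecaster picture the electron flow? The forecaster pictured one continuous reorganisation through the conjugated atoms, with polar character. It reasoned that the electron pair of the breaking bond would end on N2. It thought that the amino group on C5 would feed the developing carbon fragment and should thereby ease the climb. The methyl group on C1 was expected to matter only mildly.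

Where on the path would the transition state lie? The forecaster reasoned that the opening should cost energy, since the ring would give up delocalisation and the open product should be the less stable form. From that it inferred that the transition state would be late, with the breaking bond expected to be already stretched well beyond its ring length.

How high would the barrier be? The forecaster argued that the amino group and the continuous electron flow should keep it below what an unassisted opening would demand.

Now the geometry from the calculation. The ring starts with a C7-N2 distance of 1.47 Å at the reactant end of the path, and the saddle point has a C7-N2 distance of 2.27 Å at the transition state. The calculation gives a single imaginary frequency of 429i cm-1 there, and the path has a single stage.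

How far have the bonds changed at that point? A word on terms: by bond order is meant the Wiberg bond order in the IAO basis, by charge the IAO charge, at B3LYP-D3(BJ)/def2-SVP. The calculation gives C7-N2 with a bond order of 0.40 at the transition state and N9-N2 with a bond order of 2.08. On the carbon side it gives C7-C5 with a bond order of 1.38 and C5-C1 with a bond order of 1.24. For the breaking bond, C7-N2 has covered 64% of the way to its product bond order.

Where does the charge go? On the nitrogen end the calculation gives -0.18 e on N2 at the reactant end of the path and -0.11 e on N2 at the transition state. On the methylene carbon it gives -0.19 e on C7 at the reactant end of the path and -0.42 e on C7 at the transition state. By these charges, the guess of a polar flow onto N2 does not hold at the transition state: it is C7, not N2, that has gained negative charge.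

What does the opening cost? On conventions: unless something else is named, an energy here is an electronic energy at M06-2X/def2-TZVP on geometries from B3LYP-D3(BJ)/def2-SVP in the gas phase, and a barrier is counted from the minimum at the reactant end of the path. The calculation gives a barrier of 38.7 kcal/mol in electronic energy above the minimum at the reactant end of the path at M06-2X/def2-TZVP//B3LYP-D3(BJ)/def2-SVP in the gas phase. For the whole step it gives a reaction energy of 14.0 kcal/mol in electronic energy between the minima at the two ends of the path at M06-2X/def2-TZVP//B3LYP-D3(BJ)/def2-SVP in the gas phase.

The verdicts come item by item. On the place of the saddle point along the path: the blind forecast that the transition state would be late holds: this is a late transition state. On the breaking bond: the blind forecast of 2.05 Å for C7-N2 at the transition state came out 0.22 Å too short. On the energy: the blind forecast of 25.0 kcal/mol for the barrier in electronic energy above the minimum at the reactant end of the path at M06-2X/def2-TZVP//B3LYP-D3(BJ)/def2-SVP in the gas phase came out 13.7 kcal/mol too low.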